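Start with what is drawn. The substrate `C[CH:8](C)[F:2]` has a central carbon, C8, that carries two methyl groups, one hydrogen and the fluorine F2. The partner is a bare fluoride ion, `[F-:6]`. In the step, F6-C8 forms and C8-F2 breaks. What comes out is `C[CH:8](C)[F:6]` beside `[F-:2]`, the same pair of species with the fluorine labels swapped.

From the structures alone, the forecaster reasoned that entering and leaving group are the same element on an unchanged carbon frame, so that the two sides should have the same energy. For the climb, the forecaster argued that two methyl groups on the reacting carbon would make the displacement harder than at a primary or methyl carbon. It reasoned that the carbon-fluorine bond would be costly to break. The forecaster also thought that a small anion with its charge in one place would be stabilised by the polar medium better than the saddle point with its spread-out charge, and that this should add to the cost.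

Now to the energies, and a word on how they are quoted: what follows is electronic energy at ωB97M-V/def2-TZVP on geometries from B3LYP-D3(BJ)/ma-def2-SVP (with p functions on hydrogen) in a conductor-like polarizable continuum model of acetonitrile wherever nothing else is named, with each barrier counted from the separated molecules; the geometries were optimised in that medium too. For this exchange the calculation gives a barrier in electronic energy above the separated molecules at ωB97M-V/def2-TZVP//B3LYP-D3(BJ)/ma-def2-SVP (with p functions on hydrogen) in a conductor-like polarizable continuum model of acetonitrile that comes to 23.8 kcal/mol. On the height of that climb, the blind forecast of 23.0 kcal/mol for the barrier in electronic energy above the separated molecules at ωB97M-V/def2-TZVP//B3LYP-D3(BJ)/ma-def2-SVP (with p functions on hydrogen) in a conductor-like polarizable continuum model of acetonitrile was 0.8 kcal/mol too low, which counts as a hit. The balance between the two sides comes out as a 0.0 kcal/mol reaction energy in electronic energy between the separate, relaxed molecules of the two sides at ωB97M-V/def2-TZVP//B3LYP-D3(BJ)/ma-def2-SVP (with p functions on hydrogen) in a conductor-like polarizable continuum model of acetonitrile. The blind forecast of 0.0 kcal/mol for the reaction energy in electronic energy between the separate, relaxed molecules of the two sides at ωB97M-V/def2-TZVP//B3LYP-D3(BJ)/ma-def2-SVP (with p functions on hydrogen) in a conductor-like polarizable continuum model of acetonitrile was exactly right, which counts as a hit.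

That is one way of quoting the same saddle point. The starting point of the count can also be the complex that fluoride and the alkyl fluoride form on meeting, and from there one finds a barrier in electronic energy above the complex of the two partners at ωB97M-V/def2-TZVP//B3LYP-D3(BJ)/ma-def2-SVP (with p functions on hydrogen) in a conductor-like polarizable continuum model of acetonitrile that comes to 27.0 kcal/mol. With the method used for the geometries, the barrier in electronic energy at B3LYP-D3(BJ)/ma-def2-SVP (with p functions on hydrogen) in a conductor-like polarizable continuum model of acetonitrile counted from the complex of the two partners and that counted from the separated molecules lie 0.7 kcal/mol apart, which counts as about the same. The depth of the complex is no sharp number here: in a double-zeta basis close partners borrow each other's basis functions, and that lowers both the complex and the transition state by a few kcal/mol against the separated molecules.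

Next, the same geometries with other methods: the barrier in electronic energy above the separated molecules in a conductor-like polarizable continuum model of acetonitrile, always with the saddle point and the minima on both sides as optimised at B3LYP-D3(BJ)/ma-def2-SVP (with p functions on hydrogen), comes to 26.2 kcal/mol at B3LYP-D3(BJ)/ma-def2-SVP (with p functions on hydrogen), 25.4 kcal/mol at PBE0-D3(BJ)/def2-TZVP, 26.6 kcal/mol at ωB97X-D/def2-TZVP and 23.8 kcal/mol at ωB97M-V/def2-TZVP.

Last comes the medium around the ion. In the calculation, going from the gas phase to a conductor-like polarizable continuum model of dichloromethane at B3LYP-D3(BJ)/ma-def2-SVP (with p functions on hydrogen), both on the geometries optimised in a conductor-like polarizable continuum model of acetonitrile, in electronic energy, raises the barrier, counted from the separated molecules, by 22.6 kcal/mol. For the medium of the geometries themselves, going from the gas phase to a conductor-like polarizable continuum model of acetonitrile at B3LYP-D3(BJ)/ma-def2-SVP (with p functions on hydrogen), both on the geometries optimised in a conductor-like polarizable continuum model of acetonitrile, in electronic energy, raises the barrier, counted from the separated molecules, by 24.6 kcal/mol. For the third medium, going from the gas phase to a conductor-like polarizable continuum model of water at B3LYP-D3(BJ)/ma-def2-SVP (with p functions on hydrogen), both on the geometries optimised in a conductor-like polarizable continuum model of acetonitrile, in electronic energy, raises the barrier, counted from the separated molecules, by 24.9 kcal/mol.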